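On both sides of this step the molecule keeps every bond, the fused ring pair, the benzyl arm with its nitrile and fluorine, and the piperidine ring with its amino group and its stereocentre. Here is the drawing: `c1(=O)c2[c:6]([c:7](-[c:10]3[c:5](ccc[cH:9]3)S(C)(=O)=[O:1])[cH:4][nH]2)[n:8]c(n1Cc1c(C#N)ccc(c1)F)N1CCC[C@@H](N)C1`. The part that moves is the benzene ring carrying the methylsulfonyl group, which swings about C10-C7 against the fused pyrrole. The step is the passage of two joined aromatic rings through one plane. The partner across that bond is a pyrrole fused to a six-membered ring holding two nitrogens. Both geometries and energies stem from OrbMol v2 (a neural network potential).

The forecaster looked around the moving bond and saw the methylsulfonyl group on C5 as the sole bulky neighbour, with hydrogens on C9 and C4 and an unsubstituted fusion carbon at C6. The forecaster judged that in the flat form the sulfonyl had to pass H4, while H9 went by on the C6 side, where the lone pair of N8 seemed mildly favourable rather than repulsive. The forecaster also noted that the five-membered ring splayed its outer angles, which gave more room than a six-membered partner and made this far from a locked biaryl. Nearly all the strain was placed on a sulfonyl oxygen, O1 or its partner, pressing against H4, and the group was thought able to ease this by placing its methyl out of the plane and by bending bond angles outward. A weak attraction between the polarised H4 and that oxygen was taken to soften the contact, though it also steadied the twisted start, and regained conjugation in the flat form was counted as a partial offset. On that reasoning the forecaster settled on a moderate barrier and a strongly twisted start, the sulfonyl being too bulky for a shallow twist.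

Now the calculated path, beginning with the geometry. Next to the axis, C6 belongs to a fused ring, C4 bears a hydrogen, C5 bears a sulfonyl group and C9 bears a hydrogen. At the top C5 faces C4 and C9 faces C6. At the outset the angle between the two ring planes is about 55°, at the top 13°, at the finish about 50°. For the twist at the start the guess, 55°, equals what was computed. Where C5 passes C4, the nearest approach is O1···H4 at 2.14 Å. On the edge where C9 faces C6, the closest contact at the top is H9···N8 at 2.11 Å. The angle C5-C10-C7 reads 129° at the top, against 125° at the outset and 127° at the finish. C10-C7 keeps the value 1.48 Å from start to end. The potential aims to copy ωB97M-V with def2-TZVPD. The energies of the step come next. Gas-phase electronic energy is meant, counted from the starting minimum, where nothing else is named. The path makes a climb of 6.9 kcal/mol in electronic energy to the saddle point. The path was traced from one initial conformer. For the barrier in electronic energy the forecast came to 7.5 kcal/mol, 0.6 kcal/mol too high. The free energy profile gives a free energy barrier of 8.4 kcal/mol at 298 K (low modes treated after Grimme). The step ends 5.5 kcal/mol above its start in electronic energy. In free energy at 298 K the end lies at 5.1 kcal/mol against the start. The finish sits behind a barrier of 1.4 kcal/mol in electronic energy for the way back. Only this passage was computed, not the one that brings C5 past C6.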